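Where does the travelling atom stand at the top of the barrier in this step, and what does the trip cost?

The step as drawn: `c1cncc([C:7]#[N+:1][CH-:9][C:10]2=[C:3]([CH3:6])CCC2)c1>>c1cncc(/[CH:7]=[N:1]/[CH:9]=[C:10]2/CCC[C:3]2=[CH2:6])c1`

As drawn, from left to right, this step is a [1,6] shift of hydrogen from a methyl group, cis to the dipole on the far carbon of the vinyl group, to the nitrile carbon of a C-vinyl nitrile ylide, giving a 2-azatriene.

Take the left side along the chain. C7 carries the pyridine ring and is triple-bonded to N1, which bears the positive formal charge. C9, with the negative formal charge, links N1 to C10. C10 and C3 are the double-bonded pair of a five-membered carbon ring, and C3 holds the methyl carbon C6, with H6 among its hydrogens. On the right, the former H6 sits on C7 and C6 is a methylene end. One bond forms, H6-C7, and one breaks, H6-C6. The framework changes as well: C7-N1 drops from a triple to a double bond and C3-C10 drops to a single bond, while C6-C3 and C10-C9 each rise to a double bond.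

The bond orders are of Wiberg's kind, in the IAO basis and the charges are IAO charges, at B3LYP-D3(BJ)/def2-SVP.

How far has H6 left C6 at the transition state, and how close is it to C7? The path begins with H6-C6 at 1.10 Å at the reactant end of the path and ends with H6-C7 at 1.11 Å at the product end of the path. The saddle point between them has lengths of 1.42 Å for H6-C7 and 1.31 Å for H6-C6 at the transition state, along with a single imaginary frequency of 1194i cm-1.

How far has each of the two bonds come in terms of bonding? The forming bond has an H6-C7 bond order of 0.40 at the transition state, and the breaking bond has an H6-C6 bond order of 0.53. Put as progress, H6-C7 stands at 44% of its change in bond order, and H6-C6 stands at 45% of its change in bond order. At the transition state, H6-C6 and H6-C7 are about equally far along. This is a central transition state, and the path has a single stage.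

What has the rest of the chain done by then? The two bonds gaining double-bond character show a C6-C3 bond order of 1.25 at the transition state and a C10-C9 bond order of 1.27. Beside them stand a C3-C10 bond order of 1.49 and a C9-N1 bond order of 1.44.

What charge does the hydrogen carry on its way over? The calculation assigns H6 a charge of 0.13 e on H6 at the reactant end of the path and a charge of 0.12 e on H6 at the transition state. The carbon it leaves has a charge of -0.39 e on C6 at the reactant end of the path and a charge of -0.36 e on C6 at the transition state. The carbon receiving it has a charge of -0.07 e on C7 at the reactant end of the path and a charge of 0.00 e on C7 at the transition state.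

Now the cost of the trip. Unless the sentence names something else, read every energy as electronic energy at ωB97M-V/def2-TZVP on geometries from B3LYP-D3(BJ)/def2-SVP in the gas phase and every barrier as measured from the reactant at its lowest located minimum. The climb comes out as an 18.0 kcal/mol barrier above the reactant at its lowest located minimum, in electronic energy at ωB97M-V/def2-TZVP//B3LYP-D3(BJ)/def2-SVP in the gas phase. Next comes a reaction energy that comes to -25.1 kcal/mol between the reactant and the product, each at its lowest located minimum, in electronic energy at ωB97M-V/def2-TZVP//B3LYP-D3(BJ)/def2-SVP in the gas phase.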